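Four bonds have to change in `[BH3-:4][NH3+:1].Fc1ccccc1[C:7](C1CC1)=[O:6]>>[BH2:4][NH2:1].Fc1ccccc1[C@H:7](C1CC1)[OH:6]`: H1-O6 and H4-C7 form, H1-N1 and B4-H4 break. The step drawn here, read from left to right, is a transfer of two hydrogens from an amine borane to a carbonyl group. On the left, `[BH3-:4][NH3+:1]` has B4 joined to N1, with a formal negative charge on B4 and a formal positive charge on N1. B4 carries three hydrogens, H4 among them, and N1 carries three, H1 among them. The partner `[O:6]=[C:7](c1ccccc1F)C1CC1` has C7 doubly bonded to O6; C7 also bears a cyclopropyl ring and a benzene ring with fluorine next to the point of attachment. On the right, `[OH:6][C@H:7](c1ccccc1F)C1CC1` has the former H4 on C7 and the former H1 on O6, so C7-O6 drops to a single bond and C7 becomes a stereocentre. The second product, `[BH2:4][NH2:1]`, keeps B4 joined to N1, each with two hydrogens, and the formal charges are gone. H4 therefore travels from B4 to C7, and H1 travels from N1 to O6. Each hydrogen moves between two heavy atoms of different partners, and both moves belong to one drawn step. Open are the height of the barrier, the place of the transition state and the timing of the four bonds.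

Two conventions apply along the path. The bond orders are of Wiberg's kind, in the IAO basis and the charges are IAO charges. Energies are given in electronic energy at B3LYP-D3(BJ)/def2-SVP in the gas phase, unless something else is named, and a barrier is counted from the complex of the two partners. The bonds to H1 and H4 are the ones to read, and at 24% of the stretch of the path in which the bonds change the electronic energy at B3LYP-D3(BJ)/def2-SVP in the gas phase is 11.2 kcal/mol above the complex of the two partners, with H1-O6 at 1.53 Å (bond order 0.16), H4-C7 at 1.69 Å (0.17), H1-N1 at 1.06 Å (0.73), B4-H4 at 1.25 Å (0.76). How high is the barrier? The calculation gives a 13.7 kcal/mol barrier in electronic energy above the complex of the two partners at B3LYP-D3(BJ)/def2-SVP in the gas phase. Beside it stands a 17.0 kcal/mol barrier in electronic energy above the complex of the two partners at ωB97M-V/def2-TZVP//B3LYP-D3(BJ)/def2-SVP in the gas phase. Where does the transition state lie? The transition state lies at 38% of the stretch of the path in which the bonds change, and judged by how far the bond changes have come, the transition state is early. Of the two bonds that break, H1-N1 and B4-H4, which has come further at the transition state? At the transition state, H1-N1 is less advanced than B4-H4. And how do B4-H4 and H4-C7, the two bonds of H4, compare there? At the transition state, B4-H4 and H4-C7 are about equally far along. Do H1-O6 and H1-N1 change together or one after the other? Along the path H1-O6 and H1-N1 change together. H1-O6 is half changed at 43% of the stretch of the path in which the bonds change, and H1-N1 is half changed at 43% of that stretch. At which point of the stretch are the two bonds of H4 midway through their change? B4-H4 is half changed at 39% of that stretch, and H4-C7 is half changed at 39% of that stretch. The path runs in one stage. Attention returns to H1 and H4, and at 49% of the stretch of the path in which the bonds change the electronic energy at B3LYP-D3(BJ)/def2-SVP in the gas phase is 6.1 kcal/mol above the complex of the two partners, with H1-O6 at 1.03 Å (bond order 0.64), H4-C7 at 1.18 Å (0.68), H1-N1 at 1.48 Å (0.25), B4-H4 at 1.53 Å (0.24). At 49% of that stretch the path is not yet at its end: the energy there lies 16.6 kcal/mol above the minimum at the product end of the path. The step comes out with a -10.5 kcal/mol reaction energy in electronic energy between the minima at the two ends of the path at B3LYP-D3(BJ)/def2-SVP in the gas phase.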